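`CC(C)O/[CH:1]=[CH:2]\[CH2:8][O:9][C:3]#[N:5]`

We change one thing on this board: the group on C1. In one structure it is the isopropoxy group, bonded to C1 through its oxygen, and in the other it is the 4-fluorophenyl group, bonded through a ring carbon. Here are the two molecules, `CC(C)O/[CH:1]=[CH:2]\[CH2:8][O:9][C:3]#[N:5]` and `Fc1ccc(/[CH:1]=[CH:2]\[CH2:8][O:9][C:3]#[N:5])cc1`. Everything else stays as drawn: C1 is double-bonded to C2, C2 is joined to C8, C8 carries O9, and O9 carries the cyano group, C3 and N5.

Let us follow the atoms through the isopropoxy reaction, `CC(C)O/[CH:1]=[CH:2]\[CH2:8][O:9][C:3]#[N:5]>>CC(C)O[C@@H:1]([CH:2]=[CH2:8])[N:5]=[C:3]=[O:9]`. N5-C1 forms and O9-C8 breaks in the same step, and the reacting atoms form a ring of six atoms at the transition state. C8-C2 rises to a double bond and C2-C1 drops to a single bond. C3-O9 rises to a double bond and N5-C3 drops to a double bond. The varied group therefore sits directly on an atom that gains a bond.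

That leaves us with some open questions. How high is the barrier for each group? How far has each bond come at the transition state? How evenly do the two bonds change? Where does each step end?

Let us settle the terms for the energies: what follows is electronic energy at ωB97M-V/def2-TZVP on geometries from B3LYP-D3(BJ)/def2-SVP in the gas phase, with each barrier counted from the reactant at its lowest located minimum, wherever nothing else is named. In the calculation, going from the isopropoxy member to the 4-fluorophenyl member raises the barrier in electronic energy above the reactant at its lowest located minimum at ωB97M-V/def2-TZVP//B3LYP-D3(BJ)/def2-SVP in the gas phase by 5.9 kcal/mol, from 13.1 kcal/mol to 19.0 kcal/mol.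

Now we put the two transition states side by side, and we fix one term for the bonds: by bond order is meant the Wiberg bond order in the IAO basis, at B3LYP-D3(BJ)/def2-SVP. We begin at C1, where the group sits, with N5-C1, and then go along the chain to O9-C8. How much of its change has each bond made? For these shares, the two members are about the same in the mean share of their change in bond order that the two forming and breaking bonds have made, the share of its change in bond order that N5-C1 has made and the share of its change in bond order that O9-C8 has made, all at the transition state.

Which of the two bonds has come further within each member? O9-C8 is further along than N5-C1 at the transition state of the isopropoxy member, and at the transition state of the 4-fluorophenyl member, O9-C8 is further along than N5-C1. Where on the path do these saddle points stand? The calculation places them plainly: the transition state is early in both members.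

Next we ask how evenly the two bonds change. The synchronicity at the transition state of the isopropoxy member, 0.26, is smaller than that at the transition state of the 4-fluorophenyl member, 0.36.

The isopropoxy step ends at `[CH2:8]=[CH:2][C@@H:1]([N:5]=[C:3]=[O:9])OC(C)C` and the 4-fluorophenyl step at `[CH2:8]=[CH:2][C@H:1]([N:5]=[C:3]=[O:9])c1ccc(F)cc1`, each with N5 on C1 and a terminal methylene at C8. For these end points, the reaction energy in electronic energy between the reactant and the product, each at its lowest located minimum at ωB97M-V/def2-TZVP//B3LYP-D3(BJ)/def2-SVP in the gas phase for the isopropoxy member, -23.0 kcal/mol, is higher than that for the 4-fluorophenyl member, -25.1 kcal/mol.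

The last line on the board is the pair of barriers from the geometry calculation itself: the barrier in electronic energy above the reactant at its lowest located minimum at B3LYP-D3(BJ)/def2-SVP in the gas phase for the isopropoxy member, 9.3 kcal/mol, is lower than that for the 4-fluorophenyl member, 14.3 kcal/mol.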